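`Fc1ccccc1[C:2]1=[C:9](C(F)(F)F)[C@@H:5]2CC[C@H:8]1[C:6]2=[O:3]`

Start with the bonds C8-C6 and C5-C6, the two that break in `Fc1ccccc1[C:2]1=[C:9](C(F)(F)F)[C@@H:5]2CC[C@H:8]1[C:6]2=[O:3]>>[O+:3]#[C-:6].Fc1ccccc1[C:2]1=[CH:8]CC[CH:5]=[C:9]1C(F)(F)F`. No new bond forms between atoms that were apart. Read the reactant as a bicyclic frame with three bridges between C5 and C8. The first is C6, which carries O3. The second runs through two methylene carbons. The third runs through C9 and C2, which share a double bond. C2 carries the fluorophenyl ring and C9 the trifluoromethyl group. What is left when C6 goes? Take that bridge out and a six-membered ring remains. In that ring C8-C2 rises to a double bond, C9-C5 rises to a double bond, and C2-C9 drops to a single bond; in the bridge that leaves, C6-O3 rises to a triple bond. The products are the diene `Fc1ccccc1C1=CCCC=C1C(F)(F)F` and carbon monoxide, `[C-]#[O+]`.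

The step drawn here, read from left to right, is a cheletropic loss of carbon monoxide from a cyclic ketone to a diene.

The saddle point and the minima on both sides were optimised at B3LYP-D3(BJ)/def2-SVP, and each other level here is a single point on those geometries. That leaves you some open questions. How high is the barrier at each level? What difference does a change of level make to the number? And what does the step cost from one end to the other? For all that comes next, unless something else is named, an energy here is an electronic energy at B3LYP-D3(BJ)/def2-SVP in the gas phase and a barrier is counted from the reactant at its lowest located minimum.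

Take the shifts first, each against the geometry's own level. Hold the functional and change the basis set. Set against B3LYP-D3(BJ)/def2-SVP, B3LYP-D3(BJ)/6-31G(d)//B3LYP-D3(BJ)/def2-SVP moves the barrier, counted from the reactant at its lowest located minimum, by 1.0 kcal/mol: the two values count as about the same; both barriers are in electronic energy in the gas phase. Now change the functional as well. Set against B3LYP-D3(BJ)/def2-SVP, M06-2X/6-31G(d)//B3LYP-D3(BJ)/def2-SVP raises the barrier, counted from the reactant at its lowest located minimum, by 1.4 kcal/mol; both barriers are in electronic energy in the gas phase.

And the barriers themselves, in that same order, beginning from the geometry's own level? With the saddle point and the minima on both sides kept as optimised at B3LYP-D3(BJ)/def2-SVP, the barrier in electronic energy above the reactant at its lowest located minimum in the gas phase comes to 36.3 kcal/mol at B3LYP-D3(BJ)/def2-SVP, 35.3 kcal/mol at B3LYP-D3(BJ)/6-31G(d) and 37.7 kcal/mol at M06-2X/6-31G(d).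

Now turn to the two ends of the step, with the reactant on one side and the diene and carbon monoxide on the other. The geometry's own level gives a 13.8 kcal/mol reaction energy at B3LYP-D3(BJ)/def2-SVP in the gas phase, in electronic energy, between the separate, relaxed molecules of the two sides. Next in the same order stands a 14.3 kcal/mol reaction energy at B3LYP-D3(BJ)/6-31G(d)//B3LYP-D3(BJ)/def2-SVP in the gas phase, in electronic energy, between the separate, relaxed molecules of the two sides. The third value is a 12.5 kcal/mol reaction energy at M06-2X/6-31G(d)//B3LYP-D3(BJ)/def2-SVP in the gas phase, in electronic energy, between the separate, relaxed molecules of the two sides.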